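`C[C:5]1(C)[CH:9]=[C:4](c2cc(F)cc(F)c2)[CH:8]=[CH:1][S:7]1>>C[C:5](C)=[CH:9]/[C:4](c1cc(F)cc(F)c1)=[CH:8]\[CH:1]=[S:7]`

`C[C:5]1(C)[CH:9]=[C:4](c2cccc([N+](=O)[O-])c2)[CH:8]=[CH:1][S:7]1>>C[C:5](C)=[CH:9]/[C:4](c1cccc([N+](=O)[O-])c1)=[CH:8]\[CH:1]=[S:7]`

Taken from left to right as drawn, the one reaction is a six-electron ring opening of a 2H-thiopyran, in which the bond from sulfur to the saturated ring carbon breaks, to an open-chain thiocarbonyl compound with a cis middle double bond and so is the other.

The 3,5-difluorophenyl member and the 3-nitrophenyl member share one kind of left-hand side: a six-membered ring of one sulfur atom and five carbon atoms. Around this ring the atoms run S7, C1, C8, C4, C9, C5 and back to S7; C5 bears two methyl groups, and the ring's double bonds are C9-C4 and C8-C1. The right-hand side of each reaction is an open chain of the same atoms in the sequence S7, C1, C8, C4, C9, C5, with sulfur at one end and the two methyl groups on C5 at the other. S7-C5 is gone. The right-hand side has three double bonds that are single on the left-hand side: S7-C1, C8-C4 and C9-C5. C9-C4 and C8-C1 each drop to a single bond. The one changed group is the aryl group on C4, which is a 3,5-difluorophenyl group in one member and a 3-nitrophenyl group in the other. On both sides, a ring carbon of this group is bonded directly to C4, an atom whose bonds change, and C4 lies between C8 and C9. Each fluorine atom, and likewise the nitro group, stands on a phenyl carbon two ring bonds away from the carbon joined to C4.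

Lower means more negative or less positive, and a lower member is named only where the two differ by more than 1.0 kcal/mol; reactants and products keep the structures optimised at B3LYP-D3(BJ)/def2-SVP, where their harmonic frequencies are computed as well; either member's reaction energy is a difference between the reactant and the product, each at its lowest located minimum: right-hand side less left-hand side; the four reaction energies are computed at B3LYP-D3(BJ)/def2-SVP for the gas phase; in the free energies the temperature is 298.15 K and each molecule is an ideal gas at 1 atm. In electronic energy the 3,5-difluorophenyl member shows a reaction energy of 13.2 kcal/mol, the 3-nitrophenyl member one of 15.1 kcal/mol: a difference of 1.9 kcal/mol, and the 3,5-difluorophenyl member lies lower. The reaction energies in free energy are 10.7 kcal/mol (the 3,5-difluorophenyl member) and 12.3 kcal/mol (the 3-nitrophenyl member); the two differ by 1.6 kcal/mol, with the 3,5-difluorophenyl member the lower. The 3-nitrophenyl member's reaction energy less the 3,5-difluorophenyl member's equals the energy of an exchange on paper, in which the 3-nitrophenyl member's reaction runs forwards and the 3,5-difluorophenyl member's backwards. The step from electronic energy to free energy changes the reaction energy of the 3,5-difluorophenyl member by -2.5 kcal/mol and that of the 3-nitrophenyl member by -2.8 kcal/mol; that takes the difference from +1.9 kcal/mol to +1.6 kcal/mol: a change of 0.3 kcal/mol. In this class, where 222 pairs of 205 reactions are counted, a reaction energy shifts by 2.8 kcal/mol in the median, a difference by 0.3 kcal/mol (sizes only); eight in ten differences change by 0.6 kcal/mol at most; 181 pairs can be ranked in electronic energy, and in free energy the ranking is unchanged in 171, reversed in none and lost, as too close, in 10; that count includes this pair. Given a further pair from this class, carry the difference in electronic energy over unchanged; eight times out of ten the difference in free energy lies within 0.6 kcal/mol of that; the ranking is kept in 171 of 181 ranked pairs; for a single reaction energy the median shift is 2.8 kcal/mol, two times the difference's 0.3 kcal/mol or more; agreement between the two settings is counted; the accuracy of the harmonic treatment is a separate matter. In this pair the difference changes by 0.3 kcal/mol, within the rule's 0.6 kcal/mol; and the 3,5-difluorophenyl member keeps the lower reaction energy from electronic energy to free energy.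

How often such an estimate holds was counted on some computed cases of the class; for further cases it may hold less often.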